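For the step `CC(C)(F)[C:5]#[CH:6].C[BH:9]C>>CC(C)(F)/[CH:5]=[CH:6]/[B:9](C)C`, which bonds change between the two sides, and what reaction energy belongs to it? The alkyne `[CH:6]#[C:5]C(C)(C)F` is terminal: C6 is its end carbon and carries a hydrogen, while C5 carries a tertiary carbon bearing a fluorine and two methyl groups. The borane `C[BH:9]C` has two methyl groups on B9, beside the hydrogen H9. As drawn, from left to right, this step is a hydroboration of an alkyne by a free monomeric borane, boron and hydrogen adding to one side over four centres. The left side holds these two separate molecules, and the right side holds the single molecule `C[B:9](C)/[CH:6]=[CH:5]/C(C)(C)F`, an alkene with a dimethylboryl group at its end carbon. Two bonds form: C6-B9 joins the boron to the end carbon, and C5-H9 joins the hydrogen to the carbon that bears the tertiary group. One bond breaks: B9-H9. The C6-C5 link is drawn triple on the left and double on the right. In the drawn product, B9 and H9 stand on the same side of that double bond, and B9 and the tertiary carbon stand on opposite sides. B9 now carries three carbons and no hydrogen.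

For both reaction energies the reactant side's energy is taken off the product side's: a difference between the separate, relaxed molecules of the two sides; throughout this class two molecules become one; geometries, harmonic frequencies and energies are all computed at B3LYP-D3(BJ)/def2-SVP in the gas phase; free energies are for ideal gases at 298.15 K, each species at 1 atm. This step's reaction energy is -57.5 kcal/mol in electronic energy and -42.3 kcal/mol in free energy: a correction of +15.2 kcal/mol. Two molecules end as one, so free motion has turned into vibration: the entropy term alone comes to +11.3 kcal/mol; the remaining +3.9 kcal/mol of the correction comes from zero-point energy and thermal enthalpy. Taking every class together, over 22,021 computed steps in which two molecules become one, none larger than 28 non-hydrogen atoms, the corrections centre on a median of +18.1 kcal/mol, with four in five between +16.1 kcal/mol and +19.7 kcal/mol; so a step of no known class is estimated by its electronic reaction energy plus 18.1 kcal/mol, with 2.0 kcal/mol as the margin. The margin is too narrow for some kinds of joining, though, whose correction is only about 15 kcal/mol. In this class by itself 104 steps are counted: a median correction of +15.4 kcal/mol, with four in five from +13.8 kcal/mol to +16.6 kcal/mol; this step's own correction lies inside that range. Knowing the class sharpens the estimate: add 15.4 kcal/mol to the electronic reaction energy of a further step to reach the one in free energy, margin 1.6 kcal/mol, as far as that range reaches from the median; what the margin covers is the correction's spread, not the error of a reaction energy. For this step the count of molecules alone leads to -39.4 kcal/mol, the calculation to -42.3 kcal/mol: a gap of 2.9 kcal/mol, outside the count's margin of 2.0 kcal/mol. With the class known, -57.5 kcal/mol plus 15.4 kcal/mol comes to -42.1 kcal/mol, which leaves 0.2 kcal/mol to the computed -42.3 kcal/mol, inside the class's margin of 1.6 kcal/mol; the nearer estimate is the class's.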